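`CO[C:7]1=[C:3](OC)[C@H:4](c2ccoc2)[C:9]1=O`

I look at the ring first. The starting material is a four-membered ring with a ketone in it, and every ring carbon carries something worth noting. C9 is the carbonyl carbon. Its neighbour C7 carries a methoxy group and is double-bonded to C3, which carries the second methoxy group. C4 lies between C3 and C9 and is a stereocentre, bearing one hydrogen and a furan ring.

The step as drawn is `CO[C:7]1=[C:3](OC)[C@H:4](c2ccoc2)[C:9]1=O>>CO[C:7](/[C:3](OC)=[CH:4]\c1ccoc1)=[C:9]=O`.

Reading across, the C9-C4 bond breaks. C9-C7 rises to a double bond, C3-C4 rises to a double bond, and C7-C3 drops to a single bond. The ring is gone, and C9 keeps its oxygen at the end of a chain of two double bonds starting from C7.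

The step drawn here, read from left to right, is an electrocyclic ring opening of a cyclobutenone to a vinylketene.

Anyone planning around this compound has plain questions. How high is the barrier of this step? What becomes of that number when bare electronic energy gives way to other kinds of energy? What becomes of it when the geometries stay and the method changes? And where does the step end up relative to the starting ring?

The figures need ground rules. Unless something else is named, an energy here is an electronic energy at ωB97M-V/def2-TZVP on geometries from B3LYP-D3(BJ)/def2-SVP in the gas phase, and a barrier is counted from the minimum at the reactant end of the path. On that footing the ring opening has a barrier of 30.8 kcal/mol in electronic energy above the minimum at the reactant end of the path at ωB97M-V/def2-TZVP//B3LYP-D3(BJ)/def2-SVP in the gas phase.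

The kinds of energy now come one at a time, starting from that figure. Zero-point energy is the vibrational energy a molecule keeps even in its lowest state. With that term included, the step has a barrier of 29.2 kcal/mol in electronic energy with zero-point energy above the minimum at the reactant end of the path at ωB97M-V/def2-TZVP//B3LYP-D3(BJ)/def2-SVP in the gas phase. Seen as a shift, going from electronic energy to electronic energy with zero-point energy at B3LYP-D3(BJ)/def2-SVP in the gas phase lowers the barrier, counted from the minimum at the reactant end of the path, by 1.5 kcal/mol.

For enthalpy, the step has a barrier of 29.0 kcal/mol in enthalpy above the minimum at the reactant end of the path at ωB97M-V/def2-TZVP//B3LYP-D3(BJ)/def2-SVP in the gas phase. In the same way, going from electronic energy to enthalpy at B3LYP-D3(BJ)/def2-SVP in the gas phase lowers the barrier, counted from the minimum at the reactant end of the path, by 1.7 kcal/mol.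

Free energy comes next, and here the step has a barrier of 30.5 kcal/mol in free energy (harmonic, 1 atm) above the minimum at the reactant end of the path at ωB97M-V/def2-TZVP//B3LYP-D3(BJ)/def2-SVP in the gas phase. As a shift, going from electronic energy to free energy (harmonic, 1 atm) at B3LYP-D3(BJ)/def2-SVP in the gas phase moves the barrier, counted from the minimum at the reactant end of the path, by 0.2 kcal/mol, which counts as about the same.

The low modes get their own treatment in a barrier of 29.8 kcal/mol in free energy (low modes after Grimme, 1 atm) above the minimum at the reactant end of the path at ωB97M-V/def2-TZVP//B3LYP-D3(BJ)/def2-SVP in the gas phase. As a shift, going from electronic energy to free energy (low modes after Grimme, 1 atm) at B3LYP-D3(BJ)/def2-SVP in the gas phase moves the barrier, counted from the minimum at the reactant end of the path, by 1.0 kcal/mol, which counts as about the same.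

Last among the kinds of energy comes the standard state, with a barrier of 30.5 kcal/mol in free energy (harmonic, 1 M) above the minimum at the reactant end of the path at ωB97M-V/def2-TZVP//B3LYP-D3(BJ)/def2-SVP in the gas phase and a barrier of 29.8 kcal/mol in free energy (low modes after Grimme, 1 M) above the minimum at the reactant end of the path at ωB97M-V/def2-TZVP//B3LYP-D3(BJ)/def2-SVP in the gas phase. Going from electronic energy to free energy (harmonic, 1 M) at B3LYP-D3(BJ)/def2-SVP in the gas phase moves the barrier, counted from the minimum at the reactant end of the path, by 0.2 kcal/mol, which counts as about the same. Going from electronic energy to free energy (low modes after Grimme, 1 M) at B3LYP-D3(BJ)/def2-SVP in the gas phase moves the barrier, counted from the minimum at the reactant end of the path, by 1.0 kcal/mol, which counts as about the same.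

Now keep the geometries and change the method. With the saddle point and the minima on both sides kept as optimised at B3LYP-D3(BJ)/def2-SVP, the barrier in electronic energy above the minimum at the reactant end of the path in the gas phase comes to 25.9 kcal/mol at B3LYP-D3(BJ)/def2-SVP, 30.0 kcal/mol at M06-2X/6-311+G(d,p), 31.9 kcal/mol at ωB97X-D/6-311+G(d,p) and 30.8 kcal/mol at ωB97M-V/def2-TZVP. Going from B3LYP-D3(BJ)/def2-SVP to M06-2X/6-311+G(d,p)//B3LYP-D3(BJ)/def2-SVP, in electronic energy in the gas phase, raises the barrier, counted from the minimum at the reactant end of the path, by 4.1 kcal/mol. Likewise, going from B3LYP-D3(BJ)/def2-SVP to ωB97X-D/6-311+G(d,p)//B3LYP-D3(BJ)/def2-SVP, in electronic energy in the gas phase, raises the barrier, counted from the minimum at the reactant end of the path, by 5.9 kcal/mol.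

That leaves the far end of the step, the open chain with its ketene carbon. The step has a reaction energy of 15.4 kcal/mol in electronic energy between the minima at the two ends of the path at B3LYP-D3(BJ)/def2-SVP in the gas phase. It also has a reaction energy of 18.5 kcal/mol in electronic energy between the minima at the two ends of the path at ωB97M-V/def2-TZVP//B3LYP-D3(BJ)/def2-SVP in the gas phase.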